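In the reaction `CO[C:6](=[CH2:5])/[CH:8]=[CH:9]/CCC/[CH:4]=[CH:7]/C(F)(F)F>>CO[C:6]1=[CH:8][C@@H:9]2CCC[C@H:4]2[C@H:7](C(F)(F)F)[CH2:5]1`, a methoxy group sits on C6 and a trifluoromethyl group sits on C7. C6 is an inner carbon of the diene, and C7 is an end of the alkene. The reactant is one open-chain molecule with three carbon-carbon double bonds. Two of them are conjugated and make up the diene C5, C6, C8, C9; the third is the alkene C4, C7. A tether of three methylene groups runs from C9 to C4. C5 is a methylene end and bears no group. C8, C9 and C4 each carry one hydrogen, and C7 carries one hydrogen beside its trifluoromethyl group. The step drawn here, read from left to right, is an intramolecular Diels-Alder reaction. Two new bonds form in the step: C5-C7 and C9-C4. The new bond C5-C7 joins the methylene end of the diene to the alkene carbon that bears the trifluoromethyl group. The new bond C9-C4 joins the tethered end of the diene to the tethered carbon of the alkene. In the drawn product, C6-C8 rises to a double bond, with the methoxy group still on C6. C5-C6 drops to a single bond, C8-C9 drops to a single bond and C7-C4 drops to a single bond. No atom leaves the molecule. The product has a six-membered ring fused to a five-membered ring, and the two rings share one bond. That shared bond is the new bond C9-C4. Round the ring that holds the methoxy group, the atoms run C6, C8, C9, C4, C7, C5. The three methylene groups of the tether, with C9 and C4, make up the other ring. C5 is now a ring methylene between C6 and C7. The trifluoromethyl group stays on C7, and C7, C4 and C9 stand as three adjacent stereocentres in the drawn product, each with one hydrogen. A bond's progress is the share made of its change in Wiberg bond order from end to end of the path; the energies, electronic, in the gas phase, at B3LYP-D3(BJ)/def2-SVP, count from the minimum at the reactant end of the path. The barrier comes to 20.1 kcal/mol, the reaction energy to -29.8 kcal/mol. At the saddle point C5-C7 measures 2.26 Å (bond order 0.36) and C9-C4 measures 2.18 Å (bond order 0.37). The 166 steps of its class, computed alike, have a median of 35% for how far the two forming bonds have come at the saddle point, and eight of ten lie between 33% and 38%; here it is 37% on the mean: this step lies at the upper edge of that span, within a point of its end. These steps split at their median reaction energy, -36.3 kcal/mol: the more downhill half has its saddle points at a median of 34%, the other half at 37%: in this class the bonds have come less far at the saddle points of the more downhill steps; this step is of the less downhill half. Three classes, computed alike and ordered by their median reaction energies, each with that median and, behind it, the median of how far the bonds have come at its saddle points: this step's own class, 166 steps: -36.3 kcal/mol, 35%; 342 steps of the kind a [2+2] cycloaddition of a ketene with a carbonyl compound to a beta-lactone: -30.7 kcal/mol, 34%; 158 steps of the kind a loss of carbon monoxide from a furan-2,3-dione to an alpha-oxoketene: +18.8 kcal/mol, 69%. On a next step of this step's class allow for 3 points to either side of the class's median: eight of ten or more of its steps lie within that; less far the more downhill that next step is.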